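`C/[N:1]=[C:4](C)/[N:6]=[CH:8]\C`

Four atoms carry every change in this step: N1, C4, N6 and C8, and at the saddle point they form a ring of four atoms. What do the drawn structures say about them? In the open-chain reactant `C/[N:1]=[C:4](C)/[N:6]=[CH:8]\C` the chain runs from N1 through C4 and N6 to C8. N1 bears a methyl group and is doubly bonded to C4. C4 bears a methyl group and is singly bonded to N6. N6 is doubly bonded to C8, which holds one hydrogen and a methyl group. In the product `C[N:1]1[CH:8](C)[N:6]=[C:4]1C` the two ends of that chain are joined.

Which bonds have to change for that? C8-N1 forms. C8-N6 drops to a single bond. C4-N6 rises to a double bond. C4-N1 drops to a single bond. The whole step is `C/[N:1]=[C:4](C)/[N:6]=[CH:8]\C>>C[N:1]1[CH:8](C)[N:6]=[C:4]1C`.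

Now the sceptic's concern. The saddle point and the minima on both sides of it were optimised at B3LYP-D3(BJ)/def2-SVP in the gas phase, and every other level named below is a single point on those structures. How high is the barrier, and how does the number depend on the level that is asked? Before any energy is quoted, its convention has to be fixed: what follows is electronic energy at B3LYP-D3(BJ)/def2-SVP in the gas phase wherever nothing else is named, with each barrier counted from the minimum at the reactant end of the path.

What does leaving out the dispersion term do to the number? In the calculation, going from B3LYP-D3(BJ)/def2-SVP to B3LYP/def2-SVP//B3LYP-D3(BJ)/def2-SVP, in electronic energy in the gas phase, moves the barrier, counted from the minimum at the reactant end of the path, by 0.3 kcal/mol, which counts as about the same.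

And what happens at the other level, on the same structures? Here going from B3LYP-D3(BJ)/def2-SVP to M06-2X/def2-TZVP//B3LYP-D3(BJ)/def2-SVP, in electronic energy in the gas phase, raises the barrier, counted from the minimum at the reactant end of the path, by 2.0 kcal/mol.

With the shifts known, what are the barriers themselves, level by level? For this ring closure, with the saddle point and the minima on both sides kept as optimised at B3LYP-D3(BJ)/def2-SVP, the barrier in electronic energy above the minimum at the reactant end of the path in the gas phase comes to 34.0 kcal/mol at B3LYP-D3(BJ)/def2-SVP, 34.2 kcal/mol at B3LYP/def2-SVP and 36.0 kcal/mol at M06-2X/def2-TZVP.

One thing is still open: where does the product minimum lie relative to the reactant minimum? At the level of the geometries the computed answer is a 6.8 kcal/mol reaction energy in electronic energy between the minima at the two ends of the path at B3LYP-D3(BJ)/def2-SVP in the gas phase. The first single point yields a 6.9 kcal/mol reaction energy in electronic energy between the minima at the two ends of the path at B3LYP/def2-SVP//B3LYP-D3(BJ)/def2-SVP in the gas phase. The second single point yields a 4.7 kcal/mol reaction energy in electronic energy between the minima at the two ends of the path at M06-2X/def2-TZVP//B3LYP-D3(BJ)/def2-SVP in the gas phase.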